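What happens in this step, and how firm is the figure for its barrier from one kind of calculation to another?

Start with the drawing, which shows the groups around the reacting atoms: `[H]/N=[C:6](\[CH:5]=C)[CH:9](C)[CH:7]=O>>C[CH:9]=[C:6]=N.C=[CH:5][CH:7]=O`. The reactant, `[H]/N=[C:6](\[CH:5]=C)[CH:9](C)[CH:7]=O`, is built around C6 and C9. C6 is an imine carbon: it carries a double bond to a nitrogen that bears one hydrogen. C6 also holds a vinyl group through C5, and C5 bears one hydrogen and a methylene end. The remaining neighbour of C6 is C9, which bears a methyl group and one hydrogen. C9 also carries the formyl group, whose carbon is C7, with its own hydrogen and its double bond to oxygen. The four reacting carbons are joined in the sequence C5, C6, C9, C7, and C5 and C7 are the two ends of that sequence, with no bond between them.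

This step is a member of a class. A class means here the same pattern of bonds that form, break or change their order, between the same elements; its members are steps of two public data sets, computed anew.

One molecule gives two here. In the same step, C7-C5 forms, C9-C7 breaks and C6-C5 breaks, while C9-C6 rises to a double bond. At the saddle point the reacting atoms C5, C6, C9 and C7 form a ring of four atoms. One product, `C=[CH:5][CH:7]=O`, is propenal: C7 keeps its hydrogen and its oxygen and now bears the vinyl group through C5. The other, `C[CH:9]=[C:6]=N`, is a ketenimine: C6 now has double bonds to both C9 and the nitrogen.

Geometries from B3LYP-D3(BJ)/def2-SVP; on them electronic energies in the gas phase, barriers from the minimum at the reactant end of the path.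

84.7 kcal/mol at M06-2X/def2-TZVP, 85.7 kcal/mol at ωB97M-V/def2-TZVP: this step's barrier moves by +1.0 kcal/mol between the two.

The 413 steps of its class computed alike show +0.6 kcal/mol in the median for that change, eight of ten between -0.9 kcal/mol and +1.7 kcal/mol: this step lies inside that span.

In eight of ten or more of these steps the class's median, added to the barrier at M06-2X/def2-TZVP, gave the barrier at ωB97M-V/def2-TZVP to within 1.5 kcal/mol: on a next step of the class computed alike allow for that much.

This step's own sum, 85.3 kcal/mol, misses its barrier at ωB97M-V/def2-TZVP by 0.4 kcal/mol: within the allowance; with nothing added the two barriers lie 1.0 kcal/mol apart; this step is one of the 413 steps counted.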